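The bonds to be made and broken are named by the atom labels of the reaction as drawn, `CC(=O)[N-:1]/[N+:9](C)=[N:4]/C.C=CC[CH:8]=[CH2:5]>>C=CC[C@@H:8]1[N:4](C)[N:9](C)[N:1](C(C)=O)[CH2:5]1`. The step drawn here, read from left to right, is a 1,3-dipolar cycloaddition of an azimine to an alkene. The azimine is a chain of three nitrogens, N1, N9 and N4. N1 bears the formal negative charge and an acetyl group; N9, the middle atom, bears the formal positive charge and a methyl group; N4 bears a methyl group and is drawn double to N9. The alkene partner has the reacting double bond between C8 and C5: C5 is a methylene end, and C8 carries one hydrogen and the allyl group. Two bonds form, N4-C8 and N1-C5. N4-N9 drops to a single bond, and C8-C5 drops to a single bond. The product is a ring of five atoms with three adjacent nitrogens, and it is drawn with no formal charge. C8 is drawn in it as a stereocentre of defined configuration. The transition state has the endo shape, with allyl as the reference group on the alkene. As its zero a barrier has the separated molecules; every structure stays as optimised in the gas phase; a solvent model changes the energy alone; every barrier here is an electronic energy at B3LYP-D3(BJ)/def2-SVP. In the gas phase this step's barrier is 7.3 kcal/mol; in a conductor-like polarizable continuum model of toluene it is 9.1 kcal/mol, and the shift is +1.8 kcal/mol. Across the 203 steps counted in this class, the shifts centre on a median of +2.3 kcal/mol, with eight of ten inside +1.0 kcal/mol to +3.5 kcal/mol; this step belongs to those counted and lies within that span. If a further step of this class is in question, to get the barrier in the conductor-like model of toluene, add 2.3 kcal/mol to the one in the gas phase; the margin on that is 1.3 kcal/mol, the farthest that the span runs from its median; the margin takes up the spread of the shift: how near a continuum model comes to a real solvent is another matter; at 1.3 kcal/mol the margin is over half of the median's 2.3 kcal/mol: the rule says which way the barrier shifts rather than how far. Carried out on this step, the rule gives 7.3 kcal/mol plus 2.3 kcal/mol, that is 9.6 kcal/mol; the calculation in the conductor-like model of toluene gives 9.1 kcal/mol, and that leaves 0.5 kcal/mol, inside the margin; the barrier in the gas phase, left as it is, lies 1.8 kcal/mol from the value computed in the conductor-like model of toluene. B3LYP-D3(BJ)/def2-SVP puts this step's gas-phase barrier too low: on the same geometries ωB97M-V/def2-TZVP gives 15.1 kcal/mol.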